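How does the step `COC[S-:7].CC(C)C[S:8][S:3]C>>COC[S:7][S:8]CC(C)C.C[S-:3]` run, and how high is its barrier?

Start with the bonds: S7-S8 has to form and S8-S3 has to break. As drawn, from left to right, this step is a thiol-disulfide exchange, in which a thiolate attacks one sulfur of a disulfide and the other sulfur leaves as a thiolate. This calculation treats one thiolate anion and one disulfide in a continuum model of the solvent, with no explicit solvent molecule and with no thiol or added base. Now look at what stands around those atoms. S7 carries the formal negative charge and is joined to a methylene carbon, and that carbon bears a methoxy group, which puts the ether oxygen one carbon away from S7. S8 is joined to S3 and to the methylene end of an isobutyl group, while S3 carries a methyl group. Partner A is `COC[S-:7]`, which bears S7, and partner B is `C[S:3][S:8]CC(C)C`, which bears S3 and S8. On the right of the arrow, S8 holds the methoxy-bearing fragment through S7, and S3 has left with its methyl group as the new anion.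

That leaves a few open questions. How long are the two sulfur-sulfur contacts at the transition state? Which partner gives up electrons on the way there? What does it cost to bend each partner into shape, and how high is the barrier in the end?

Begin with the geometry. The disulfide of partner B starts with an S8-S3 distance of 2.10 Å at the reactant end of the path. The optimised saddle point has S7-S8 at 2.45 Å and S8-S3 at 2.55 Å at the transition state. Next comes an S7-S8 distance of 2.12 Å at the product end of the path.

Charges are IAO charges and bond orders are Wiberg bond orders in the IAO basis, at B3LYP-D3(BJ)/ma-def2-SVP (with p functions on hydrogen). How far has each bond come in those terms? S7-S8 stands at 55% of its change in bond order at the transition state, and S8-S3 stands at 58% of its change in bond order. The transition state is central.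

Now follow the electrons. The charge on the attacking sulfur goes from -0.86 e on S7 at the reactant end of the path to -0.38 e on S7 at the transition state. The charge on the leaving sulfur goes from -0.02 e on S3 at the reactant end of the path to -0.47 e on S3 at the transition state. Seen by partner, partner A has given up 0.56 e of charge at the transition state, and partner B has taken up 0.56 e of charge at the transition state.

Then come the energies. Unless the sentence names something else, read every energy as electronic energy at ωB97M-V/def2-TZVP on geometries from B3LYP-D3(BJ)/ma-def2-SVP (with p functions on hydrogen) in a conductor-like polarizable continuum model of water and every barrier as measured from the complex of the two partners; the geometries were optimised in that medium too. What does the bending cost each partner? Here the electronic distortion energy of partner A at B3LYP-D3(BJ)/ma-def2-SVP (with p functions on hydrogen) in a conductor-like polarizable continuum model of water, 0.2 kcal/mol, is smaller than that of partner B, 22.5 kcal/mol. Against that cost stands an electronic interaction energy of -20.5 kcal/mol between the two distorted partners at the transition state at B3LYP-D3(BJ)/ma-def2-SVP (with p functions on hydrogen) in a conductor-like polarizable continuum model of water. The 0.2 kcal/mol of electronic energy to distort partner A, the 22.5 kcal/mol of electronic energy to distort partner B and the electronic interaction energy of -20.5 kcal/mol between them add up to the barrier of 2.2 kcal/mol in electronic energy above the separated molecules at B3LYP-D3(BJ)/ma-def2-SVP (with p functions on hydrogen) in a conductor-like polarizable continuum model of water.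

How high is the step itself? The calculation finds a barrier that comes to 12.8 kcal/mol above the complex of the two partners, in electronic energy at ωB97M-V/def2-TZVP//B3LYP-D3(BJ)/ma-def2-SVP (with p functions on hydrogen) in a conductor-like polarizable continuum model of water. And where does the step end? It closes with a reaction energy that comes to 3.7 kcal/mol between the minima at the two ends of the path, in electronic energy at ωB97M-V/def2-TZVP//B3LYP-D3(BJ)/ma-def2-SVP (with p functions on hydrogen) in a conductor-like polarizable continuum model of water.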